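What sits on the reacting atoms? The drawing answers that: `FC(F)(F)[C:5]([CH2:2][CH2:8][C:1](F)=[CH2:7])=[CH2:9]>>FC(F)(F)[C:5](=[CH2:2])[CH2:9][CH2:7][C:1](F)=[CH2:8]`. C5 carries the trifluoromethyl group, C1 carries a fluorine, and C2, C8, C7 and C9 bear only hydrogens. Which bonds have to change? C7-C9 forms and C8-C2 breaks. C1-C8 rises to a double bond, C2-C5 rises to a double bond, C7-C1 drops to a single bond, and C5-C9 drops to a single bond.

As drawn, from left to right, this step is a Cope rearrangement.

The molecules on the two sides of this step are the same, though atoms have changed places: the step is degenerate.

The saddle point in question has the six reacting atoms in a ring, laid out roughly as in the boat form of cyclohexane. What could be foreseen from that alone? The forecaster reasoned that this boat should suffer from eclipsing along the forming and breaking bonds. It also expected repulsion between the inner carbons C5 and C1. It reasoned that fluorine should stabilize radical character at the inner carbons modestly and that the trifluoromethyl group should do so only weakly. The forecaster expected a small lowering against an unsubstituted boat, partly offset by repulsion among the fluorines. The forecaster reasoned that reactant and product were one compound with its substituents relabeled. It concluded that the two ends should lie at one energy.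

How high is the barrier, and what does that number mean? Here the level is ωB97M-V/def2-TZVP//B3LYP-D3(BJ)/def2-SVP in the gas phase, energies are told in electronic energy and a barrier is measured from the reactant at its lowest located minimum, save where something else is named. The calculation gives a barrier of 43.7 kcal/mol in electronic energy above the reactant at its lowest located minimum at ωB97M-V/def2-TZVP//B3LYP-D3(BJ)/def2-SVP in the gas phase. On the height of this climb, the blind forecast of 42.0 kcal/mol for the barrier in electronic energy above the reactant at its lowest located minimum at ωB97M-V/def2-TZVP//B3LYP-D3(BJ)/def2-SVP in the gas phase turned out 1.7 kcal/mol too low, which counts as a hit.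

Does the answer depend on where the count starts? A second starting point is open, and for it the path has a barrier of 42.9 kcal/mol in electronic energy above the minimum at the reactant end of the path at ωB97M-V/def2-TZVP//B3LYP-D3(BJ)/def2-SVP in the gas phase.

What about the choice of level? Keeping the structures of the saddle point and of the minima on both sides as B3LYP-D3(BJ)/def2-SVP gave them, the barrier in electronic energy above the reactant at its lowest located minimum in the gas phase is 38.1 kcal/mol at B3LYP-D3(BJ)/def2-SVP, 41.6 kcal/mol at M06-2X/6-311+G(d,p), 41.9 kcal/mol at M06-2X/6-31G(d), 42.1 kcal/mol at M06-2X/def2-TZVP and 43.7 kcal/mol at ωB97M-V/def2-TZVP. How big is each move away from the level that made the geometries? From B3LYP-D3(BJ)/def2-SVP to M06-2X/6-311+G(d,p)//B3LYP-D3(BJ)/def2-SVP the barrier, counted from the reactant at its lowest located minimum, rises by 3.5 kcal/mol; both barriers are in electronic energy in the gas phase. With a second basis set, from B3LYP-D3(BJ)/def2-SVP to M06-2X/6-31G(d)//B3LYP-D3(BJ)/def2-SVP the barrier, counted from the reactant at its lowest located minimum, rises by 3.8 kcal/mol; both barriers are in electronic energy in the gas phase. With a third, from B3LYP-D3(BJ)/def2-SVP to M06-2X/def2-TZVP//B3LYP-D3(BJ)/def2-SVP the barrier, counted from the reactant at its lowest located minimum, rises by 4.0 kcal/mol; both barriers are in electronic energy in the gas phase.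

And a surrounding medium? The barrier, counted from the reactant at its lowest located minimum, falls by 1.8 kcal/mol on the way from the gas phase into a conductor-like polarizable continuum model of acetonitrile, at B3LYP-D3(BJ)/def2-SVP, in electronic energy. The barrier, counted from the reactant at its lowest located minimum, falls by 2.2 kcal/mol on the way from the gas phase into the SMD (solvation model based on density) continuum model of acetonitrile, at B3LYP-D3(BJ)/def2-SVP, in electronic energy. A second solvent comes next: the barrier, counted from the reactant at its lowest located minimum, moves by 0.9 kcal/mol on the way from the gas phase into a conductor-like polarizable continuum model of toluene, at B3LYP-D3(BJ)/def2-SVP, in electronic energy: the two values count as about the same. The barrier, counted from the reactant at its lowest located minimum, moves by 1.0 kcal/mol on the way from the gas phase into the SMD (solvation model based on density) continuum model of toluene, at B3LYP-D3(BJ)/def2-SVP, in electronic energy: the two values count as about the same.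

Where does the step lead? The path has a 0.0 kcal/mol reaction energy in electronic energy between the minima at the two ends of the path at ωB97M-V/def2-TZVP//B3LYP-D3(BJ)/def2-SVP in the gas phase. The step shows a 0.0 kcal/mol reaction energy in electronic energy between the minima at the two ends of the path at B3LYP-D3(BJ)/def2-SVP in the gas phase. The calculation adds a 0.0 kcal/mol reaction energy in electronic energy between the reactant and the product, each at its lowest located minimum at ωB97M-V/def2-TZVP//B3LYP-D3(BJ)/def2-SVP in the gas phase. The blind forecast of 0.0 kcal/mol for the reaction energy in electronic energy between the reactant and the product, each at its lowest located minimum at ωB97M-V/def2-TZVP//B3LYP-D3(BJ)/def2-SVP in the gas phase turned out exactly right, which counts as a hit.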